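Start with what is drawn. In `CO[c:1]1o[cH:2][cH:3][cH:9]1` the methoxy group sits on C1, right beside the ring oxygen, and C2 on the other side of that oxygen carries a hydrogen. In `C/[N:7]=[CH:8]/c1ccoc1` the methyl group sits on N7, while C8 carries a hydrogen and a furyl ring.

C1 and C2 have to pick up the two ends of C8-N7, and there are two ways to pair them. On the ortho paths C1-C8 and C2-N7 form, as in `CO[c:1]1o[cH:2][cH:3][cH:9]1.C/[N:7]=[CH:8]/c1ccoc1>>CO[C@:1]12O[C@H:2]([CH:3]=[CH:9]1)[N:7](C)[C@H:8]2c1ccoc1`. On the meta paths C2-C8 and C1-N7 form, as in `CO[c:1]1o[cH:2][cH:3][cH:9]1.C/[N:7]=[CH:8]/c1ccoc1>>CO[C@:1]12O[C@H:2]([CH:3]=[CH:9]1)[C@@H:8](c1ccoc1)[N:7]2C`. In the meta products C1 carries the methoxy group, the ring oxygen and the nitrogen at once, and in the ortho products the nitrogen sits on C2. In every case C3-C9 rises to a double bond and C1-C9, C2-C3 and C8-N7 drop to single bonds. Each pairing comes in an endo and an exo form, which makes four paths from the same pair of molecules.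

From these structures the forecaster reasoned that the methoxy group would push nucleophilic character onto C2 and let C1 carry positive charge. The forecaster reasoned that C8 would be the electrophilic end of the imine and N7 the nucleophilic end. The forecaster expected that pairing C2 with C8 and C1 with N7 would be the matched choice. The forecaster argued that the ortho paths would be mismatched in charge and in orbitals, and that both of them would lie above both meta paths. Within each pairing the forecaster expected that the endo form would lie somewhat below the exo form because the flat furyl ring should lie over the other ring.

For the energies, unless something else is named, barriers are counted from the separated molecules and given in electronic energy, in the gas phase, at ωB97M-V/def2-TZVP//B3LYP-D3(BJ)/def2-SVP. As to the order of the four paths, the blind forecast that the barriers would rise in the order the endo meta path, the exo meta path, the endo ortho path and the exo ortho path does not hold: in rising order of the barrier in electronic energy above the separated molecules at ωB97M-V/def2-TZVP//B3LYP-D3(BJ)/def2-SVP in the gas phase: the exo meta path, 22.7 kcal/mol; the endo meta path, 26.9 kcal/mol; the exo ortho path, 28.7 kcal/mol; the endo ortho path, 30.9 kcal/mol.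

Now the structures at the top of each path. On every path the reacting atoms form a ring of six atoms at the transition state. The transition state is central in all four paths. By bond order is meant the Wiberg bond order in the IAO basis, at B3LYP-D3(BJ)/def2-SVP.

The exo ortho path has C1-C8 at 2.26 Å and C2-N7 at 1.79 Å at the transition state of the exo ortho path. Here C1-C8 has covered 37% of the way to its product bond order, and C2-N7 has covered 62% of the way to its product bond order. At the transition state of the exo ortho path, C2-N7 is further along than C1-C8.

The endo meta path shows C2-C8 at 1.96 Å and C1-N7 at 2.09 Å at the transition state of the endo meta path. On this path C2-C8 has covered 57% of the way to its product bond order, and C1-N7 has covered 41% of the way to its product bond order.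

Its exo partner has C2-C8 at 2.09 Å and C1-N7 at 1.94 Å at the transition state of the exo meta path. In this structure C2-C8 has covered 49% of the way to its product bond order, and C1-N7 has covered 48% of the way to its product bond order.

That leaves the endo ortho path, with C1-C8 at 2.24 Å and C2-N7 at 1.87 Å at the transition state of the endo ortho path. There C1-C8 has covered 40% of the way to its product bond order, and C2-N7 has covered 57% of the way to its product bond order.

Back to the energies, one pair at a time. For the computed pair of meta paths, the barrier in electronic energy above the separated molecules at ωB97M-V/def2-TZVP//B3LYP-D3(BJ)/def2-SVP in the gas phase of the endo meta path lies 4.2 kcal/mol above that of the exo meta path. In the same pair, the exo meta path is favoured over the endo meta path, of the paths computed. Within the exo pair, the barrier in electronic energy above the separated molecules at ωB97M-V/def2-TZVP//B3LYP-D3(BJ)/def2-SVP in the gas phase of the exo meta path lies 6.0 kcal/mol below that of the exo ortho path. Across all four, the calculation spans a range of 8.2 kcal/mol between the lowest and the highest value of the barrier in electronic energy above the separated molecules at ωB97M-V/def2-TZVP//B3LYP-D3(BJ)/def2-SVP in the gas phase in the series.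

The products lie past these transition states. As the calculation has it for the four of them, in rising order of the reaction energy in electronic energy between the separate, relaxed molecules of the two sides at ωB97M-V/def2-TZVP//B3LYP-D3(BJ)/def2-SVP in the gas phase: the exo meta path, -7.8 kcal/mol; the endo ortho path, -5.4 kcal/mol, and the endo meta path, -5.3 kcal/mol, about the same; the exo ortho path, -3.4 kcal/mol.

Does the reaction energy go along with the barrier here?

Among the four paths, in four of the five pairs that differ in both, the lower barrier in electronic energy above the separated molecules at ωB97M-V/def2-TZVP//B3LYP-D3(BJ)/def2-SVP in the gas phase goes with the lower reaction energy between the separate, relaxed molecules of the two sides, in the other one with the higher; in one further pair the barrier differs though the reaction energy does not.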